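Study note on one step, drawn as `C=[C:7](C)[NH2:4].N/[CH:3]=[CH:2]\O>>C=[C:7](C)[C@@H:3](N)[C@@H:2](O)[NH2:4]`. The forecaster pictured a four-centre shift that would carry N4 from C7 to C2 while C7 would bond to C3. Partner A is `C=[C:7](C)[NH2:4]`, which bears N4 and C7, and partner B is `N/[CH:3]=[CH:2]\O`, which bears C2 and C3. C7 bears the methylene end, a methyl group and N4; C3 carries the second amino group and C2 the hydroxyl group. C7-C3 and N4-C2 form, C7-N4 breaks and C2-C3 drops to a single bond. C7, C3, C2 and N4 make up the ring of four atoms at the transition state.

The forecaster judged four-centre shifts of this kind to be costly. It reasoned that the forming carbon-carbon bond and the migrating nitrogen could not both enjoy good overlap in a nearly square arrangement. It argued that the nitrogen lone pair would stop stabilizing C7 as the nitrogen moved away. The forecaster mistakenly held that the amino group on C3 should make C3 nucleophilic toward C7, though that group in fact pushes π density onto the far carbon, C2; in the forecaster's picture, the hydroxyl group on C2 should leave C2 the electrophilic end for the incoming nitrogen. The forecaster concluded that this polarization should bring the barrier below that of a purely hydrocarbon shift. It still expected a costly event. At the saddle point the two carbon-nitrogen distances were expected to be comparable, with the carbon-carbon bond partly made. The forecaster inferred a central transition state, since N4 would stand between its two carbons and the overall energy change should be modest.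

Now to the energies: energies are given in electronic energy at M06-2X/def2-TZVP//B3LYP-D3(BJ)/def2-SVP in the gas phase, unless something else is named, and a barrier is counted from the complex of the two partners. Between the frontier orbitals of the two partners, the gap from the HOMO of partner B to the LUMO of partner A at B3LYP-D3(BJ)/def2-SVP, 7.0 eV, is larger than the gap from the HOMO of partner A to the LUMO of partner B at B3LYP-D3(BJ)/def2-SVP, 6.5 eV. The height of the climb comes next. With the saddle point and the minima on both sides kept as optimised at B3LYP-D3(BJ)/def2-SVP, the barrier in electronic energy above the complex of the two partners in the gas phase comes to 56.4 kcal/mol at B3LYP-D3(BJ)/def2-SVP, 58.6 kcal/mol at ωB97M-V/def2-TZVP and 60.5 kcal/mol at M06-2X/def2-TZVP. The blind forecast of 42.0 kcal/mol for the barrier in electronic energy above the complex of the two partners at M06-2X/def2-TZVP//B3LYP-D3(BJ)/def2-SVP in the gas phase lies 18.5 kcal/mol under the calculated value. For the energy balance of the step, the calculation finds a -14.3 kcal/mol reaction energy in electronic energy between the minima at the two ends of the path at M06-2X/def2-TZVP//B3LYP-D3(BJ)/def2-SVP in the gas phase. The vibrational analysis gives a single imaginary frequency of 426i cm-1. Within that mode, N4-C2 makes up 83% of the stretching of the three forming and breaking bonds in the imaginary mode, and C7-C3 makes up 15% of the stretching of the three forming and breaking bonds in the imaginary mode. C7-N4 makes up 2% of the stretching of the three forming and breaking bonds in the imaginary mode.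

Now N4-C2, where the optimised structure has an N4-C2 distance of 1.93 Å at the transition state. The forecast of 2.05 Å for N4-C2 is 0.12 Å longer than the calculated value and counts as a hit. The path ends for this bond at an N4-C2 distance of 1.43 Å at the product end of the path. C7-N4 starts from a C7-N4 distance of 1.39 Å at the reactant end of the path and reaches a C7-N4 distance of 1.51 Å at the transition state. The forecast of 1.95 Å for C7-N4 is 0.44 Å longer than the calculated value. For C7-C3 there is a C7-C3 distance of 1.76 Å, then a C7-C3 distance of 1.51 Å at the product end of the path.

By bond order is meant the Wiberg bond order in the IAO basis, by charge the IAO charge, at B3LYP-D3(BJ)/def2-SVP. Bond orders come out as C7-C3 with a bond order of 0.67 at the transition state, N4-C2 with a bond order of 0.46 and C7-N4 with a bond order of 0.90. Partner B's carbon-carbon bond appears as C2-C3 with a bond order of 1.04. How far has each bond come? C7-C3 has made 67% of its change in bond order, and N4-C2 has made 44% of its change in bond order. C7-N4 has made 23% of its change in bond order. The three forming and breaking bonds have made 45% of their change in bond order on average, with a synchronicity of 0.75 at the transition state. Along the path N4-C2 lags behind C7-C3, and along the path C7-N4 lags behind N4-C2. The path has a single stage. The blind forecast that the transition state would be central holds: the transition state is central.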